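Let us stand at the reactant end of the path, with every bond still as drawn, and write the structure on the board: `C[C:1]1([C-:7]=[NH2+:2])ON=[C:9]1N`. We have a four-membered ring. C1 carries a methyl group, the ring oxygen and, outside the ring, the carbon C7. C7 bears the formal negative charge and is drawn with a double bond to N2, which bears the formal positive charge. C9 is the other ring carbon; it is doubly bonded to the ring nitrogen and holds an amino group.

Now the product beside it: `C[c:1]1on[c:9](N)[c:7]1[NH2:2]`. The ring has five members, and C7 has become one of them, seated between C1 and C9. Two changes can be read straight off the drawings. C9-C7 forms. C9-C1 breaks. So C9 moves from C1 to the neighbouring C7, and the three reacting atoms C1, C7 and C9 make a three-membered ring at the transition state.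

What do we want to know as we walk along? Where on the path does the transition state lie? How far have the new bond and the old bond come when we get there? How high is the climb?

Two conventions go in the corner of the board. For the energies, unless something else is named, an energy here is an electronic energy at B3LYP-D3(BJ)/def2-SVP in the gas phase, and a barrier is counted from the minimum at the reactant end of the path. For the bonds, bond orders are Wiberg bond orders in the IAO basis.

We walk up to the top of the profile and look at the triangle, at the two bonds that C9 holds to its carbon neighbours: 39% into the stretch of the path in which the bonds change, the electronic energy at B3LYP-D3(BJ)/def2-SVP in the gas phase stands at 18.5 kcal/mol above the minimum at the reactant end of the path; C9-C7 is 1.81 Å long (bond order 0.48), C9-C1 is 1.69 Å long (0.59). As for the place of the saddle point, the transition state lies at 39% of the stretch of the path in which the bonds change, and judged by how far the bond changes have come, the transition state is early. How do the two bonds compare there? The calculation gives a plain answer: at the transition state, C9-C7 and C9-C1 are about equally far along. For the midpoints of the two changes, C9-C7 is half changed at 46% of the stretch of the path in which the bonds change, and C9-C1 is half changed at 47% of that stretch. As for the form of the profile, the path has a single stage.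

Next we go past the top and look at the same two distances again, now asking what remains of the four-membered ring and what the five-membered ring has become: 73% into the stretch of the path in which the bonds change, the electronic energy at B3LYP-D3(BJ)/def2-SVP in the gas phase stands at -2.4 kcal/mol above the minimum at the reactant end of the path; C9-C7 is 1.56 Å long (bond order 0.93), C9-C1 is 1.94 Å long (0.15).

That leaves the height of the climb. For the path itself the calculation gives a barrier of 18.5 kcal/mol in electronic energy above the minimum at the reactant end of the path at B3LYP-D3(BJ)/def2-SVP in the gas phase. On the same geometries the second method gives a barrier of 19.7 kcal/mol in electronic energy above the minimum at the reactant end of the path at ωB97M-V/def2-TZVP//B3LYP-D3(BJ)/def2-SVP in the gas phase.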